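Student: Which bonds change in `C[C:6]#[N+:7][O-:8].C[C:5](C)=[CH:1]C=O>>C[C:6]1=[N:7][O:8][C@@H:1](C=O)[C:5]1(C)C`, and how do I carry a number for this step from one method to another?

Tutor: Two bonds have to be made, C6-C5 and O8-C1, and no pair of atoms comes apart. The step drawn here, read from left to right, is a 1,3-dipolar cycloaddition of a nitrile oxide to an alkene. The molecule on the left is acetonitrile oxide. Its C6 carries a methyl group and a triple bond to N7, N7 bears a formal plus charge, and O8, bonded to N7, bears a formal minus charge. Its partner is an unsaturated aldehyde: C5 carries two methyl groups and a double bond to C1, and C1 carries one hydrogen and the formyl group. On the product side, C6, N7, O8, C1 and C5 make up a five-membered ring, and the formal charges are gone. C6-N7 is a double bond there, and C5-C1 drops to a single bond. C5 is now bonded to C6, to C1 and to its two methyl groups. C1 is a stereocentre, drawn with one configuration, and bears O8, C5, the hydrogen and the formyl group.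

The comparison is of electronic energies in the gas phase; a reaction energy is the difference between the separate, relaxed molecules of the two sides; one set of geometries, optimised at B3LYP-D3(BJ)/def2-SVP, serves both levels. At M06-2X/def2-TZVP this step's reaction energy is -40.1 kcal/mol; at ωB97M-V/def2-TZVP it is -44.1 kcal/mol: a shift of -4.0 kcal/mol. Within the class, over 1,539 counted steps, the shift has its median at -4.3 kcal/mol; -5.1 kcal/mol to -3.3 kcal/mol holds eight of ten; among those counted, this step lies inside that span. As to a further step of the class, its reaction energy at M06-2X/def2-TZVP less 4.3 kcal/mol stands for the one at ωB97M-V/def2-TZVP, usually to within 1.0 kcal/mol (how far the span above reaches from its median); what the margin covers is the shift's spread among the counted steps, not the error of either level. This step by the rule: -40.1 kcal/mol less 4.3 kcal/mol comes to -44.4 kcal/mol, against -44.1 kcal/mol at ωB97M-V/def2-TZVP; 0.3 kcal/mol apart, inside the margin.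

How often such an estimate holds was counted on some computed cases of the class; for further cases it may hold less often.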